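Student: In `CC(=O)[N-:6][N+:2](C)=[CH2:7].FC(F)(F)[C:5]#[CH:9]>>CC(=O)[N:6]1[N:2](C)[CH2:7][C:5](C(F)(F)F)=[CH:9]1`, which bonds have to be made and which broken?

Tutor: Two bonds have to be made, C7-C5 and N6-C9, and no bond between two atoms breaks outright. As drawn, from left to right, this step is a 1,3-dipolar cycloaddition of an azomethine imine to an alkyne. Take the left side. The azomethine imine, `[CH2:7]=[N+:2](C)[N-:6]C(C)=O`, is a chain of three atoms, N6, N2 and C7. N6 bears the formal negative charge and an acetyl group. N2 bears the formal positive charge and a methyl group, and it is double-bonded to C7, a methylene end. On the alkyne, `[CH:9]#[C:5]C(F)(F)F`, C5, the carbon that meets C7, bears the trifluoromethyl group, and C9, the carbon that meets N6, bears one hydrogen. On the right stands `CC(=O)[N:6]1[CH:9]=[C:5](C(F)(F)F)[CH2:7][N:2]1C`, a neutral molecule with a five-membered ring holding two adjacent nitrogen atoms. C7-N2 drops to a single bond. C5-C9, a triple bond on the left, is a double bond on the right.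

Only the level of the energy changes: the geometries are those of B3LYP-D3(BJ)/def2-SVP; each reaction energy is taken between the separate, relaxed molecules of the two sides; the energies are electronic, in the gas phase. For this step the calculation gives a reaction energy of -69.1 kcal/mol at M06-2X/def2-TZVP and of -71.5 kcal/mol at ωB97M-V/def2-TZVP: the reaction energy shifts by -2.4 kcal/mol. In this class, with 137 steps counted, the same change of level shifts the reaction energy by -3.2 kcal/mol in the median, by -4.0 kcal/mol to -2.5 kcal/mol in eight of ten; this step, one of those counted, lies over that span. With a further step of this class in hand, the class's rule gives its reaction energy at ωB97M-V/def2-TZVP as the one at M06-2X/def2-TZVP less 3.2 kcal/mol, with a margin of 0.8 kcal/mol, that span's farthest reach from its median; it is the shift's spread that the margin measures: how near either level comes to the true value is another matter. Worked on this step, -69.1 kcal/mol less 3.2 kcal/mol makes -72.3 kcal/mol, against -71.5 kcal/mol at ωB97M-V/def2-TZVP, 0.8 kcal/mol away, inside the margin; since the margin is the span's longer side, a step beyond the end nearer the median can still lie inside it.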